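Let us put the two structures on the board, `CC(O)([C-]=[NH2+])C(N)=O` on the left and `C/C(O)=C(\N)C(N)=O` on the right, and begin where the forecaster began. The forecaster reasoned that the carbon bearing the formal negative charge would be a strong nucleophile. It reasoned that a starting material with separated charges should sit high in energy in the absence of any medium. The forecaster pictured the right-hand structure as a neutral and conjugated molecule, and it expected a strong push toward it.

Before we go on with that reasoning, we read the drawing ourselves. In `C[C:9](O)([C-:3]=[NH2+:4])[C:8](N)=O` the carbon C9 carries a methyl group, a hydroxyl group, the amide carbon C8 and the charged carbon C3. C3 is drawn with a double bond to N4, which carries the formal positive charge. In `C/[C:9](O)=[C:3](/[C:8](N)=O)[NH2:4]` the amide group sits on C3. So C8-C3 forms and C8-C9 breaks. C3-N4 drops to a single bond, and C3-C9 rises to a double bond. The three carbons C3, C8 and C9 make up a ring of three atoms at the saddle point, and the amide carbon bridges the other two.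

Now the rest of the forecast. The forecaster argued that an acyl-type carbon should migrate readily, since the lone pair on the charged carbon could engage the carbonyl group while the old bond loosens. It thought the hydroxyl group would help to push the breaking bond. The forecaster concluded that a high-lying start and a stable end should give a transition state that looks like the starting material. It expected the new bond to be still long there, and it expected the old bond to be only a little stretched. The forecaster inferred that the barrier should be low for a migration of this kind, because the nucleophile was mistakenly thought to be a free carbanion, when C3 is really the divalent carbon of a neutral aminocarbene drawn in its ylide form.

We turn to what the calculation gives, and geometry comes before energy. For the bridged arrangement the calculation finds lengths of 1.89 Å for C8-C3 and 1.99 Å for C8-C9 at the transition state. For reference, the old bond starts with C8-C9 measuring 1.54 Å at the reactant end of the path, and the new one ends with C8-C3 measuring 1.51 Å at the product end of the path.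

How far along are the bonds in electronic terms? A word on definitions: charges are IAO charges and bond orders are Wiberg bond orders in the IAO basis, at B3LYP-D3(BJ)/def2-SVP. At the saddle point the calculation gives a bond order of 0.45 for C8-C3 at the transition state and a bond order of 0.38 for C8-C9. The two bonds of the backbone show a bond order of 1.32 for C3-N4 and a bond order of 1.29 for C3-C9. Counted as progress, on average the two forming and breaking bonds stand at 51% of their change in bond order. We also note that the path has a single stage.

What about the charge on the supposed carbanion? The calculation assigns a charge of -0.18 e on C3 at the reactant end of the path, and then a charge of -0.21 e on C3 at the transition state. The migrating carbon carries a charge of 0.41 e on C8.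

Now we need energies, and a convention for them: unless something else is named, an energy here is an electronic energy at ωB97M-V/def2-TZVP on geometries from B3LYP-D3(BJ)/def2-SVP in the gas phase, and a barrier is counted from the minimum at the reactant end of the path. For the climb to the three-membered saddle point the calculation gives a barrier of 34.4 kcal/mol in electronic energy above the minimum at the reactant end of the path at ωB97M-V/def2-TZVP//B3LYP-D3(BJ)/def2-SVP in the gas phase. For the whole step it gives a reaction energy of -25.6 kcal/mol in electronic energy between the minima at the two ends of the path at ωB97M-V/def2-TZVP//B3LYP-D3(BJ)/def2-SVP in the gas phase.

With these numbers on the board we go through the guesses one at a time. On the height of the climb, the blind forecast of 10.0 kcal/mol for the barrier in electronic energy above the minimum at the reactant end of the path at ωB97M-V/def2-TZVP//B3LYP-D3(BJ)/def2-SVP in the gas phase came out 24.4 kcal/mol too low. On the forming bond, the blind forecast of 2.05 Å for C8-C3 at the transition state came out 0.16 Å too long. On the breaking bond, the forecast of 1.70 Å for C8-C9 came out 0.29 Å too short. On where the saddle point lies along the path, the blind forecast that the transition state would be early does not hold: this is a central transition state.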